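Notes to self on one step: `C(/C=C/c1cc(F)ccc1F)(=O)/[CH:6]=[CH:5]/c1c(ccc(F)c1)F.C[S-:3]>>c1(ccc(F)c([C@H:5](/[CH:6]=C(\C=C\c2cc(F)ccc2F)[O-])[S:3]C)c1)F`.

At first sight the forecaster thought the substrate a strong acceptor. It reasoned that the carbonyl group would polarise C5 and that the second enone arm would add some inductive pull. The forecaster expected the two fluorines on each ring to withdraw electron density as well. The forecaster judged that the aryl ring on C5 would cost only some conjugation. In the gas phase the bare thiolate should be highly reactive. The forecaster reasoned that the delocalised enolate would be much more stable than the sulfur anion, so it expected an early transition state with a long forming bond. It pictured the two partners held together by ion-dipole attraction and by contacts from sulfur to the polarised vinyl and aryl hydrogens. The forecaster concluded that the anion would have to give up some of those contacts to reach C5, so some barrier should remain. The forecaster assumed that the forming C5-S3 bond would be stretched past a typical product length.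

In kind, the step is a conjugate addition of a thiolate to an unsaturated carbonyl compound.

Reading the drawing itself: C5-S3 forms, C6-C5 becomes single, the bond from C6 to the carbonyl carbon becomes double, the carbon-oxygen bond becomes single, and the product carries its negative charge on oxygen. The second arm, with its carbon-carbon double bond and its ring, is drawn unchanged.

The source of both geometries and energies is OrbMol v2, which is a neural network potential. The potential imitates ωB97M-V with def2-TZVPD. A small network taught on related steps at the potential's target DFT level corrected geometries and energies alike. Gas-phase electronic energy is meant, measured from the partners' complex.

How high is the step? The computation returns a barrier that comes to 2.6 kcal/mol. The blind forecast of 6.0 kcal/mol for the barrier lies 3.4 kcal/mol over the calculated value. This step carries a 0.7 kcal/mol reaction energy, from one end of the path to the other. At this level, and measured from the partners' complex, the guess of a much more stable enolate does not hold. The start is one located arrangement of the partners, in one conformer, which need not be the lowest.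

How far have the two bonds come? Charges and Wiberg bond orders come from GFN2-xTB. The calculation shows a C5-S3 bond order of 0.42 at the transition state and a C6-C5 bond order of 1.39.

And the charge between the partners? The methanethiolate has given up electron density at the saddle point, and the substrate has taken up electron density at the saddle point.

And the lengths of the new bond? The optimised geometries have C5-S3 at 1.96 Å at the product end and C5-S3 at 2.32 Å in the transition structure. The forecast of 2.45 Å for C5-S3 is 0.13 Å longer than the calculated value. In one direction, forward or back, the barrier is near the method's error. The saddle point lies below the separated partners.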